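`[CH2:4]=[O+:5][O-:8].Brc1ccc(C[OH:6])cc1`

Two hydrogens sit on the reacting carbon C4, beside its double bond to O5, and a benzylic methylene group and H6 sit on the reacting oxygen O6 in the reaction as drawn: `[CH2:4]=[O+:5][O-:8].Brc1ccc(C[OH:6])cc1>>Brc1ccc(C[O:6][CH2:4][O:5][OH:8])cc1`. The step drawn here, read from left to right, is an addition of the O-H bond of a single water or alcohol molecule across a carbonyl oxide, computed in the gas phase.

The carbonyl oxide here, `[CH2:4]=[O+:5][O-:8]`, is formaldehyde oxide: a chain of three heavy atoms, C4, O5 and O8, with a formal positive charge on the middle atom O5 and a formal negative charge on the terminal atom O8. The alcohol, `Brc1ccc(C[OH:6])cc1`, is para-bromobenzyl alcohol, with its hydroxyl group made up of O6 and H6. The product, `Brc1ccc(C[O:6][CH2:4][O:5][OH:8])cc1`, is a single neutral molecule, a hydroperoxide in which the methylene carbon C4 links the ether oxygen O6 to the peroxide unit O5 and O8. Two bonds are new on the product side: C4-O6, which joins the two partners, and O8-H6, which forms at the terminal oxygen of the former carbonyl oxide. One bond is gone: O6-H6 breaks, and the hydrogen H6 of the alcohol is bonded to O8 in the product. C4-O5 drops to a single bond, and the drawing of the product carries neither of the formal charges on O5 and O8.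

The two reaction energies told here are taken between the separate, relaxed molecules of the two sides, as the product side's energy less the reactant side's; the class is one in which two molecules become one; energies, geometries and harmonic frequencies alike come from B3LYP-D3(BJ)/def2-SVP, gas phase; each species counts as an ideal gas at 1 atm, 298.15 K. For this step the calculation gives a reaction energy of -56.0 kcal/mol in electronic energy and of -40.3 kcal/mol in free energy: its correction is +15.7 kcal/mol. By itself the entropy term is +12.7 kcal/mol: of two molecules' translation and rotation only one molecule's is left in the product; the rest of the correction, +3.0 kcal/mol, is zero-point energy and thermal enthalpy. Over all 22,021 computed steps in which two molecules become one, whatever their class, none larger than 28 non-hydrogen atoms, around a median of +18.1 kcal/mol, four in five of the corrections lie from +16.1 kcal/mol to +19.7 kcal/mol; for a similar step of a class not counted here: add 18.1 kcal/mol to its electronic reaction energy; margin 2.0 kcal/mol. That count is mostly of cycloadditions, though, and a whole class of any kind can lie outside its margin, often at about 15 kcal/mol. Within the class, over 95 counted steps, the correction has its median at +15.4 kcal/mol; +13.6 kcal/mol to +16.6 kcal/mol holds four of five; the step told here stands inside that range. For a further step of the class: add 15.4 kcal/mol to its electronic reaction energy to obtain the one in free energy; margin 1.8 kcal/mol, that range's farthest reach from its median; the margins told here describe the correction's spread, not the reaction energy's accuracy. For this step the count of molecules alone leads to -37.9 kcal/mol, the calculation to -40.3 kcal/mol: a gap of 2.4 kcal/mol, outside the count's margin of 2.0 kcal/mol. Worked with the class's median, -56.0 kcal/mol plus 15.4 kcal/mol comes to -40.6 kcal/mol, 0.3 kcal/mol from the computed -40.3 kcal/mol, inside the class's margin of 1.8 kcal/mol; of the two the class's rule lands nearer.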